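Start with what is attached: in `C=[C:1]([O:3]C)/[CH:9]=[CH:5]\C` a methoxy group stands on C1, which also carries a terminal methylene, while next door C9 bears one hydrogen and C5 bears one hydrogen and a methyl group; the drawn product is `C=[C:1]=[CH:9][CH:5](C)[O:3]C`. A class here gathers steps in which the same bonds change; in this step a carbon-oxygen bond forms, a carbon-oxygen bond breaks, a carbon-carbon single bond becomes a double bond and a carbon-carbon double bond becomes a single bond; its fellow members are steps that start from one molecule, from two public data sets, recomputed here. In the steps of one class the same bonds change and the same ones share an atom; the members have at most 10 non-hydrogen atoms. The reactant is a conjugated diene and an enol ether: C1 is doubly bonded to the terminal methylene and singly bonded to C9, and the other double bond joins C9 and C5. O3 is the methoxy oxygen. The methoxy group changes carbon along the chain of C1, C9 and C5: the C1-O3 bond breaks and the C5-O3 bond forms. C9-C5 drops to a single bond, and C1-C9 rises to a double bond. At the saddle point, O3, C1, C9 and C5 form a ring of four atoms. What is new in the product is an allene, with C1 doubly bonded on both sides, and a saturated C5 bearing the methoxy group, the methyl group and one hydrogen. The geometries come from B3LYP-D3(BJ)/def2-SVP; the barriers, electronic energies in the gas phase, count from the minimum at the reactant end of the path. This step's barrier is 77.2 kcal/mol at B3LYP/def2-SVP and 77.3 kcal/mol at B3LYP-D3(BJ)/def2-SVP: it moves by +0.1 kcal/mol. Among the 302 steps of its class computed alike the median move is -0.4 kcal/mol; between -1.1 kcal/mol and +0.2 kcal/mol lie eight of ten: this step lies inside that span. The class's median move, -0.4 kcal/mol, is small: what counts on a next step of this class computed alike is the allowance: the barrier at B3LYP/def2-SVP with the median added came within 0.7 kcal/mol of the barrier at B3LYP-D3(BJ)/def2-SVP in eight of ten or more of these steps. On this step itself the barrier at B3LYP/def2-SVP lies 0.1 kcal/mol from the one at B3LYP-D3(BJ)/def2-SVP; the median added brings it to 76.8 kcal/mol, 0.5 kcal/mol away: within the allowance; on this step the median added makes the miss larger, not smaller. This step is one of the 302 steps counted.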